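The bonds to make and break are all in this drawing: `c1ccc([C:2]2=[N:1][C@H:3](c3ccccc3)[CH2:6]2)cc1>>c1ccc([C:2](/[N:1]=[CH:3]/c2ccccc2)=[CH2:6])cc1`. Reading from left to right, one bond breaks, C6-C3. No new pair of atoms ends up joined, and the rest of the bookkeeping is a change of bond order between atoms that are already connected. C6-C2 rises to a double bond, N1-C3 rises to a double bond, and C2-N1 drops to a single bond.

Take the left side. The reactant is a four-membered ring of one nitrogen and three carbons. The double bond in that ring joins C2 and N1, so the molecule is a cyclic imine. C2 carries a phenyl group. C3 carries the second phenyl group and a hydrogen, and it is the stereocentre of the molecule as drawn. C6 is a plain methylene carbon with two hydrogens, bonded to C2 and C3.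

Now the right side. The product is an open chain running C6, C2, N1, C3, an azadiene with a double bond at each end of the chain and a single bond in the middle. C6 is now a terminal methylene end. C3 has its double bond to N1 and is no longer a stereocentre. Each phenyl group stays on its carbon and no hydrogen moves, so this is a ring opening within one molecule, with nothing added and nothing lost.

What I want to know before handling this ring is the height of the barrier to opening it.

No structure was relaxed in a solvent: each number there rests on single points at the gas-phase geometries and is set against the gas phase; energies are electronic, at B3LYP-D3(BJ)/def2-SVP, the barrier counted from the minimum at the reactant end of the path; 0.5 kcal/mol or less counts as about the same. In the calculation, the ring opening has a barrier of 26.8 kcal/mol in the gas phase. In the conductor-like model acetonitrile raises the barrier by 0.4 kcal/mol and toluene raises it by 0.2 kcal/mol: both count as about the same as in the gas phase. The step has one nitrogen in its chain at both ends of the path, bonded to C2 and C3. In SMD acetonitrile raises the barrier by 1.2 kcal/mol and toluene raises it by 0.8 kcal/mol. Between the conductor-like model and SMD the barrier differs most for acetonitrile: by 0.8 kcal/mol, SMD's being the higher. Charges are IAO charges. As drawn, C2 is the ring carbon bearing one phenyl group, N1 the ring nitrogen, C3 the ring carbon bearing the other phenyl group and a hydrogen, and C6 the methylene carbon; at these atoms C6-C3 breaks, C6-C2 rises to a double bond, N1-C3 rises to a double bond and C2-N1 drops to a single bond. The labelled atoms bear about as much charge, whatever its sign, at the transition state as at the reactant end of the path. Of every 100 steps computed alike whose labelled atoms bear about as much charge, signs aside, at the transition state, acetonitrile in the conductor-like model lowers the barrier in 46, leaves it about the same in 36 and raises it in 18: this step is one of the 36 with about the same barrier; in SMD acetonitrile raises this step's barrier.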